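`c1cncc(C[S:2][O:6][CH2:8][C:9]#[CH:7])c1`

As drawn, the sulfur atom S2 of the reactant carries two groups: a methylene carbon that joins it to a pyridine ring, and the oxygen O6. O6 bears a second methylene carbon, C8, and C8 is attached to the alkyne carbon C9, whose triple bond runs to the terminal carbon C7, which carries one hydrogen. The reaction as drawn is `c1cncc(C[S:2][O:6][CH2:8][C:9]#[CH:7])c1>>c1cncc(C[S@:2]([CH:7]=[C:9]=[CH2:8])=[O:6])c1`. As drawn, from left to right, this step is a [2,3]-sigmatropic rearrangement of a propargylic sulfenate to an allenyl sulfoxide. Five atoms take part in the bond changes: S2, O6, C8, C9 and C7. The pyridine ring and the methylene carbon on it stand outside this set, and the bond from that methylene carbon to S2 is present on both sides of the arrow. One bond is new and one is lost: C7-S2 forms, and C8-O6 breaks. These two bonds lie at opposite ends of the three-carbon chain, the new one at the terminal alkyne carbon and the lost one at the methylene carbon. At the saddle point the reacting atoms form a ring of five atoms. Three further bonds change between the drawn structures. O6-S2 rises to a double bond, and C9-C8 rises to a double bond. C7-C9, a triple bond in the reactant, is a double bond in the product. The chain is thus an allene in the product, attached to sulfur through C7, which retains its hydrogen, and ending in the methylene group C8. S2 now bears three groups, the doubly bonded O6, C7 and the pyridylmethyl group, and is drawn with a defined configuration. Electronic energies in the gas phase, barriers from the reactant at its lowest located minimum; both levels on geometries from B3LYP-D3(BJ)/def2-SVP. Between M06-2X/def2-TZVP and ωB97M-V/def2-TZVP this step's barrier moves by -1.5 kcal/mol: from 25.2 kcal/mol to 23.7 kcal/mol. Eight of ten of the 42 steps of its class computed alike show a move between -2.4 kcal/mol and -1.3 kcal/mol, with a median of -1.7 kcal/mol: this step lies inside that span. The barrier at M06-2X/def2-TZVP with the class's median added came within 0.7 kcal/mol of the barrier at ωB97M-V/def2-TZVP in eight of ten or more of these steps: allow for as much on a next step of the class. For this step too the sum came within the allowance: 23.5 kcal/mol, 0.2 kcal/mol from its barrier at ωB97M-V/def2-TZVP; taken as it is, the barrier at M06-2X/def2-TZVP misses that at ωB97M-V/def2-TZVP by 1.5 kcal/mol; this step is one of the 42 steps counted.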